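`C[SiH2:9][CH2:7]/[CH:5]=[CH:8]/c1ccc(F)cc1>>C[SiH2:9][C@H:8](c1ccc(F)cc1)[CH:5]=[CH2:7]`

`CC(=O)/[CH:8]=[CH:5]/[CH2:7][SiH2:9]C>>CC(=O)[C@@H:8]([SiH2:9]C)[CH:5]=[CH2:7]`

Taken from left to right as drawn, the one reaction is a 1,3-silyl shift of an allylsilane and so is the other.

The single change between the two structures is the group on C8: a 4-fluorophenyl ring in the 4-fluorophenyl member, an acetyl group in the acetyl member. On the left-hand side of each reaction stands a molecule in which Si9, carrying a methyl group and two hydrogens, is bonded to the methylene carbon C7; C7 is bonded to C5, and C5 is joined by a trans double bond to C8. On the right-hand side stands an isomer in which Si9 is bonded to C8, a stereocentre as drawn, and C5 and C7 make up a terminal vinyl group on C8. The right-hand side has the new bond Si9-C8, and Si9-C7 is lost. C5-C8 drops to a single bond, and C7-C5 rises to a double bond. On both sides the changed group sits directly on C8, an atom whose bonds change; on the right-hand side it shares that carbon with Si9. The ring is attached through one ring carbon, with the fluorine further off, para to that carbon; the acetyl group is attached through its carbonyl carbon, with its oxygen and methyl group one atom further off.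

The four reaction energies are electronic energies, computed at B3LYP-D3(BJ)/def2-SVP; a difference of 1.0 kcal/mol or less is too close to call; above that, the lower reaction energy is the more negative or less positive one; a reaction energy is, for both members, the difference between the reactant and the product, each at its lowest located minimum, left-hand side subtracted from right-hand side; in the solvent model no structure is relaxed again: reactants and products stand as optimised in the gas phase. The 4-fluorophenyl member's reaction energy in the gas phase amounts to 6.2 kcal/mol, the acetyl member's to 3.2 kcal/mol: a difference of 3.0 kcal/mol, and the acetyl member lies lower. For the reaction energy in a conductor-like polarizable continuum model of toluene the calculation returns 6.1 kcal/mol for the 4-fluorophenyl member and 3.7 kcal/mol for the acetyl member; the two differ by 2.4 kcal/mol, with the acetyl member the lower. Subtracting the 4-fluorophenyl member's reaction energy from the acetyl member's gives the energy of a formal exchange: the acetyl member's reaction forwards, the 4-fluorophenyl member's backwards. Putting the conductor-like model of toluene in place of the gas phase shifts the 4-fluorophenyl member's reaction energy by -0.1 kcal/mol and the acetyl member's by +0.5 kcal/mol; the difference reads -3.0 kcal/mol in the gas phase and -2.4 kcal/mol in the conductor-like model of toluene and so changes by 0.6 kcal/mol. In this class, where 241 pairs of 183 reactions are counted, by size, reaction energies shift by 0.1 kcal/mol in the median and differences change by 0.1 kcal/mol; eight in ten differences change by no more than 0.3 kcal/mol; 133 pairs can be ranked in the gas phase, and in the conductor-like model of toluene the ranking is unchanged in 127, reversed in none and lost, as too close, in 6; this pair is part of that count. If a further pair from the class is to be judged, take the difference in the conductor-like model of toluene to be its value in the gas phase: within 0.3 kcal/mol of that value eight times out of ten; the lower member stays the lower in 127 of 133 pairs that can be ranked; in this class one reaction energy alone shifts no more than a difference changes: 0.1 kcal/mol against 0.1 kcal/mol in the median; agreement between the two settings is counted; the accuracy of the continuum model is a separate matter. This pair's own difference changes by 0.6 kcal/mol between the two settings, outside the rule's 0.3 kcal/mol; in the gas phase as in the conductor-like model of toluene, the lower reaction energy belongs to the acetyl member.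

How often such an estimate holds was counted on some computed cases of the class; for further cases it may hold less often.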